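The forecaster's first thought on seeing the structures would be that a three-atom unit adds across a ring double bond in one go. Let us draw what it had in front of it. We write the whole change as `N#C[C:5]#[N+:1][O-:8].O=C1CC[CH:4]=[C:7]1Br>>N#C[C:5]1=[N:1][O:8][C@@H:4]2CCC(=O)[C@:7]12Br`, and for our names, partner A is `N#C[C:5]#[N+:1][O-:8]`, which bears N1, C5 and O8, and partner B is `O=C1CC[CH:4]=[C:7]1Br`, which bears C4 and C7. In partner A the atoms C5, N1 and O8 stand in a row, with a cyano group on C5, a formal positive charge on N1 and a formal negative charge on O8. In partner B the double bond C7-C4 is part of a five-membered ring that also holds a carbonyl group. C7 stands next to that carbonyl carbon and carries the bromine, and C4 carries a hydrogen. Two bonds form, C5-C7 and O8-C4, and none breaks. The product is a bicycle in which C7 has four substituents other than hydrogen.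

Now the reasoning. The forecaster argued that a step which only makes sigma bonds should release much energy, and that the transition state should therefore come early with the forming contacts still long. It reasoned that the cyano group would make partner A hungry for electrons, and it thought that the alkene of partner B, itself poor in electrons, would be a weak match for it. That mismatch was expected to keep the barrier from being very small. The forecaster assumed that partner A would bend only a little on the way up, so that the cost of deforming it should stay moderate. The bromine on C7 was expected to hamper the approach of C5, which should push the barrier up somewhat and stretch the forming carbon-carbon contact. The forecaster thought that the oxygen end of partner A would make its bond more slowly, so that the carbon-oxygen contact should be the longer of the two at the saddle point.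

We turn to the calculation, geometry before anything else. The reacting atoms form a ring of five atoms at the saddle point, and the optimised structure has a C5-C7 distance of 2.21 Å at the transition state. On that contact, the forecast of 2.25 Å for C5-C7 was 0.04 Å too long, which counts as a hit. The other closing contact comes out as an O8-C4 distance of 2.23 Å. The forecast of 2.40 Å for O8-C4 was 0.17 Å too long. For scale we write beside them a C5-C7 distance of 1.51 Å at the product end of the path and an O8-C4 distance of 1.46 Å.

How far have the bonds themselves come? A word on conventions: charges are IAO charges and bond orders are Wiberg bond orders in the IAO basis, at B3LYP-D3(BJ)/def2-SVP. We find that the bond order of C5-C7 at the transition state, 0.28, and that of O8-C4, 0.25, are about the same. Counted as progress, the two forming bonds have made 28% of their change in bond order on average at the transition state. The bonds inside the partners read as a bond order of 1.99 for C5-N1, a bond order of 1.50 for C7-C4 and a bond order of 1.44 for N1-O8. The motion across the saddle point has a single imaginary frequency of 437i cm-1, and of the stretching of the two forming bonds in the imaginary mode, C5-C7 makes up 65%. As to where on the path this structure lies, the blind forecast that the transition state would be early holds: this is an early transition state.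

What moves between the partners in charge? In the computed structure partner A has taken up 0.07 e of charge at the transition state.

Now the energies, and the convention for them: energies are given in enthalpy at ωB97M-V/def2-TZVP//B3LYP-D3(BJ)/def2-SVP in the gas phase, unless something else is named, and a barrier is counted from the separated molecules. We begin with what it costs to bring each partner into its shape at the saddle point. Here the electronic distortion energy of partner A at B3LYP-D3(BJ)/def2-SVP in the gas phase, 22.4 kcal/mol, is larger than that of partner B, 6.0 kcal/mol. Against that cost stands an electronic interaction energy of -16.8 kcal/mol between the two distorted partners at the transition state at B3LYP-D3(BJ)/def2-SVP in the gas phase. The climb at the level of the geometry is an 11.5 kcal/mol barrier in electronic energy above the separated molecules at B3LYP-D3(BJ)/def2-SVP in the gas phase. Across the whole step the calculation gives a reaction energy in enthalpy between the separate, relaxed molecules of the two sides at ωB97M-V/def2-TZVP//B3LYP-D3(BJ)/def2-SVP in the gas phase that comes to -43.1 kcal/mol. That leaves the height we came for, which is a 14.6 kcal/mol barrier in enthalpy above the separated molecules at ωB97M-V/def2-TZVP//B3LYP-D3(BJ)/def2-SVP in the gas phase. Against this number, the blind forecast of 12.5 kcal/mol for the barrier in enthalpy above the separated molecules at ωB97M-V/def2-TZVP//B3LYP-D3(BJ)/def2-SVP in the gas phase was 2.1 kcal/mol too low.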